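Start with what sits on the reacting atoms of `N#Cc1ccc([C:8]([S:7][CH2:5][CH:6]=[CH2:1])=[CH2:2])cc1`. C8 carries the ring with the cyano group at its far end, the terminal methylene C2 through a double bond, and the sulfur S7. S7 in turn holds an allyl group, bonded through the methylene C5, with C6 in the middle and the methylene C1 at the open end. To reach `N#Cc1ccc([C:8](=[S:7])[CH2:2][CH2:1][CH:6]=[CH2:5])cc1`, C2-C1 forms and S7-C5 breaks. C8-S7 rises to a double bond and C5-C6 rises to a double bond. C2-C8 drops to a single bond and C6-C1 drops to a single bond. At the transition state the reacting atoms form a ring of six atoms, in a boat shape.

The forecaster reasoned that sulfur should help the climb, since the bond from sulfur to carbon was thought to be weak and easily polarised. It reasoned that the aryl group on C8 could steady whatever character develops at that carbon. The cyano group was expected to count for little. Against this, the forecaster argued that the boat shape should cost something through eclipsing and flagpole contacts. For the reaction energy, the forecaster judged that swapping a sulfur-carbon single bond for a carbon-carbon single bond should pay. It thought that the new double bond to sulfur would be a poor trade for the carbon-carbon double bond given up, and that some conjugation with the ring would go as well, though this last idea is probably mistaken, since the ring stays conjugated, now with the double bond to sulfur. The forecaster concluded that the step should release only some energy.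

Now to the height of the climb, and a word on conventions: barriers are counted from the reactant at its lowest located minimum; unless something else is named they are given in electronic energy, in the gas phase, at ωB97M-V/def2-TZVP//B3LYP-D3(BJ)/def2-SVP. For this saddle point the calculation finds a barrier of 32.3 kcal/mol in electronic energy above the reactant at its lowest located minimum at ωB97M-V/def2-TZVP//B3LYP-D3(BJ)/def2-SVP in the gas phase. On the height of the climb, the blind forecast of 31.0 kcal/mol for the barrier in electronic energy above the reactant at its lowest located minimum at ωB97M-V/def2-TZVP//B3LYP-D3(BJ)/def2-SVP in the gas phase was 1.3 kcal/mol too low, which counts as a hit. The blind forecast of -8.0 kcal/mol for the reaction energy in electronic energy between the separate, relaxed molecules of the two sides at ωB97M-V/def2-TZVP//B3LYP-D3(BJ)/def2-SVP in the gas phase was 6.9 kcal/mol too low.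

The same saddle point can be quoted in other kinds of energy. With vibrations at their lowest level included, one gets a barrier of 31.9 kcal/mol in electronic energy with zero-point energy above the reactant at its lowest located minimum at ωB97M-V/def2-TZVP//B3LYP-D3(BJ)/def2-SVP in the gas phase. Thermal terms lead to a barrier of 31.4 kcal/mol in enthalpy above the reactant at its lowest located minimum at ωB97M-V/def2-TZVP//B3LYP-D3(BJ)/def2-SVP in the gas phase. Next comes a barrier of 32.6 kcal/mol in free energy (harmonic, 1 atm) above the reactant at its lowest located minimum at ωB97M-V/def2-TZVP//B3LYP-D3(BJ)/def2-SVP in the gas phase. The treatment of low modes after Grimme gives each vibration an entropy between that of a harmonic oscillator and that of a free rotor, closer to the rotor the softer the vibration, while zero-point energy and enthalpy stay harmonic. With that treatment the result is a barrier of 32.5 kcal/mol in free energy (low modes after Grimme, 1 atm) above the reactant at its lowest located minimum at ωB97M-V/def2-TZVP//B3LYP-D3(BJ)/def2-SVP in the gas phase. Changing the standard state of the harmonic value leaves a barrier of 32.6 kcal/mol in free energy (harmonic, 1 M) above the reactant at its lowest located minimum at ωB97M-V/def2-TZVP//B3LYP-D3(BJ)/def2-SVP in the gas phase.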